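`C[C:8]#[CH:6].CC(C)C[S:3][OH:4]>>CC(C)C[S@:3](/[CH:6]=[CH:8]/C)=[O:4]`

`C[C:8]#[CH:6].C1CC1[S:3][OH:4]>>C/[CH:8]=[CH:6]/[S@:3](C1CC1)=[O:4]`

The pair shown is made of two reactions of a single class: each time, from left to right as drawn, a syn addition of a sulfenic acid to an alkyne over five centres, giving the vinyl sulfoxide.

The single change between the two reactions is the group on S3: an isobutyl group in the isobutyl member, a three-membered carbon ring in the cyclopropyl member. The left-hand side of each reaction holds two molecules: the alkyne, with the triple bond C8-C6, and the sulfenic acid, in which S3 carries the varied group and O4, and O4 carries H4. The right-hand side holds one molecule, the vinyl sulfoxide. It has two bonds that the left-hand side lacks: C8-H4 and C6-S3. The bond O4-H4 is gone. Between C8 and C6 a double bond is drawn, and the sulfur-oxygen bond is also drawn double. On both sides the varied group is bonded directly to S3, an atom whose bonds change: by a methylene end in the isobutyl member, by a ring carbon in the cyclopropyl member.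

Only the medium changes; the reaction energies stay electronic and at B3LYP-D3(BJ)/def2-SVP; a difference of 1.0 kcal/mol or less is too close to call; above that, the lower reaction energy is the more negative or less positive one; either member's reaction energy is a difference between the separate, relaxed molecules of the two sides: right-hand side less left-hand side; in the solvent model no structure is relaxed again: reactants and products stand as optimised in the gas phase.

For the reaction energy in the gas phase the calculation returns -24.9 kcal/mol for the isobutyl member and -26.3 kcal/mol for the cyclopropyl member, so that the cyclopropyl member lies 1.4 kcal/mol lower.

The reaction energies in a conductor-like polarizable continuum model of toluene are -24.4 kcal/mol (the isobutyl member) and -25.4 kcal/mol (the cyclopropyl member); the two differ by 1.0 kcal/mol: too close to call.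

The difference, the cyclopropyl member's reaction energy less the isobutyl member's, is itself a reaction energy: that of a formal exchange, the cyclopropyl member's reaction run forwards and the isobutyl member's run backwards.

From the gas phase to the conductor-like model of toluene, +0.5 kcal/mol is the shift of the isobutyl member's reaction energy and +0.9 kcal/mol that of the cyclopropyl member's: the difference goes from -1.4 kcal/mol to -1.0 kcal/mol, a change of 0.4 kcal/mol.

The count for this class covers 279 pairs built from 200 reactions: 0.3 kcal/mol is the median size of a difference's change, 0.6 kcal/mol that of a reaction energy's shift; in eight pairs out of ten the change is 0.5 kcal/mol or less; 191 pairs can be ranked in the gas phase, and in the conductor-like model of toluene the ranking is unchanged in 181, reversed in none and lost, as too close, in 10; this pair was itself counted for the class.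

On a further pair from this class, carry the difference in the gas phase over unchanged; eight times out of ten the difference in the conductor-like model of toluene lies within 0.5 kcal/mol of that; of the 191 ranked pairs the ranking survives in 181; one reaction energy alone shifts by 0.6 kcal/mol in the median, at least double the 0.3 kcal/mol of a difference; agreement between the two settings is counted; the accuracy of the continuum model is a separate matter.

This pair: a change of 0.4 kcal/mol in the difference, within the 0.5 kcal/mol that covers eight pairs in ten; and a ranking is possible in the gas phase (the cyclopropyl member lower) but not in the conductor-like model of toluene.

How often such an estimate holds was counted on some computed cases of the class; for further cases it may hold less often.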